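`C#[C:3][C:7](=C)/[N:4]=[CH:9]/C`

Two bonds have to break, C9-H9 and C7-C3, and one new bond, C3-H9, has to form. The starting molecule is `C#[C:3][C:7](=C)/[N:4]=[CH:9]/C`. In it C7 carries the ethynyl group through C3, a terminal methylene group, and the nitrogen N4. N4 is doubly bonded to C9, and C9 holds a methyl group and the hydrogen H9.

What is left when these bonds have changed? H9 passes from C9 to C3, and C3 lets go of C7. The ethynyl group leaves with H9 as `C#[CH:3]`. The remainder is `C=[C:7]=[N+:4]=[C-:9]C`, drawn with a positive formal charge on N4 and a negative one on C9. The whole step is `C#[C:3][C:7](=C)/[N:4]=[CH:9]/C>>C=[C:7]=[N+:4]=[C-:9]C.C#[CH:3]`.

Where were the structures found? The saddle point and the minima on both sides of it were optimised at B3LYP-D3(BJ)/def2-SVP in the gas phase. Every other level enters as a single point on those geometries.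

Two questions are open. How high is the climb to the saddle point at the geometry's own level? And how far does that number differ when the other levels are taken on the same set of structures?

A convention is needed for the energies: what follows is electronic energy at B3LYP-D3(BJ)/def2-SVP in the gas phase wherever nothing else is named, with each barrier counted from the minimum at the reactant end of the path.

How high is the climb at the level of the optimisation? The search for the saddle point yields a barrier of 76.0 kcal/mol in electronic energy above the minimum at the reactant end of the path at B3LYP-D3(BJ)/def2-SVP in the gas phase.

What does the dispersion term contribute? With the term left out, the single points give a barrier of 75.8 kcal/mol in electronic energy above the minimum at the reactant end of the path at B3LYP/def2-SVP//B3LYP-D3(BJ)/def2-SVP in the gas phase. Set against the geometry's own level, at B3LYP-D3(BJ)/def2-SVP, in electronic energy, the D3(BJ) dispersion term moves the barrier, counted from the minimum at the reactant end of the path, by 0.2 kcal/mol, which counts as about the same.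

What do the two remaining levels say of the same saddle point? One of them returns a barrier of 81.7 kcal/mol in electronic energy above the minimum at the reactant end of the path at M06-2X/def2-TZVP//B3LYP-D3(BJ)/def2-SVP in the gas phase. From the other comes a barrier of 83.2 kcal/mol in electronic energy above the minimum at the reactant end of the path at ωB97M-V/def2-TZVP//B3LYP-D3(BJ)/def2-SVP in the gas phase.

Where do the products lie? At the level of the optimisation the step has a reaction energy in electronic energy between the minima at the two ends of the path at B3LYP-D3(BJ)/def2-SVP in the gas phase that comes to 66.9 kcal/mol. With the dispersion term left out it has a reaction energy in electronic energy between the minima at the two ends of the path at B3LYP/def2-SVP//B3LYP-D3(BJ)/def2-SVP in the gas phase that comes to 65.2 kcal/mol. The next level assigns it a reaction energy in electronic energy between the minima at the two ends of the path at M06-2X/def2-TZVP//B3LYP-D3(BJ)/def2-SVP in the gas phase that comes to 68.5 kcal/mol. The last of the four has a reaction energy in electronic energy between the minima at the two ends of the path at ωB97M-V/def2-TZVP//B3LYP-D3(BJ)/def2-SVP in the gas phase that comes to 70.0 kcal/mol.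

How do the barriers of these two levels stand against that of the optimisation? For the one, going from B3LYP-D3(BJ)/def2-SVP to M06-2X/def2-TZVP//B3LYP-D3(BJ)/def2-SVP, in electronic energy in the gas phase, raises the barrier, counted from the minimum at the reactant end of the path, by 5.8 kcal/mol. For the other, going from B3LYP-D3(BJ)/def2-SVP to ωB97M-V/def2-TZVP//B3LYP-D3(BJ)/def2-SVP, in electronic energy in the gas phase, raises the barrier, counted from the minimum at the reactant end of the path, by 7.3 kcal/mol.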